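`CC1(C)CC(=[S:6])C1.C1CC1[C:8](=[O:5])[O:1][OH:7]`

How does the oxygen of a peracid reach the sulfur of a thiocarbonyl compound, and which bonds move along the way?

Let us begin with the drawing. One partner is a four-membered carbon ring with two methyl groups on one ring carbon. S6 stands on the ring carbon across from that one, joined to it by a double bond. The other partner has a cyclopropyl group on C8, and C8 also carries O5 by a double bond and O1 by a single bond. O1 is joined to O7, and O7 bears H7.

The step as drawn is `CC1(C)CC(=[S:6])C1.C1CC1[C:8](=[O:5])[O:1][OH:7]>>CC1(C)CC(=[S:6]=[O:7])C1.C1CC1[C:8]([OH:5])=[O:1]`. The step drawn here, read from left to right, is an oxidation of a thiocarbonyl compound at sulfur to a sulfine (a thiocarbonyl oxide) by a peracid. Reading the two sides against each other, S6-O7 forms and H7-O5 forms, while O7-H7 breaks and O7-O1 breaks. So O7 goes over to S6, and H7 goes over to O5.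

Before any numbers, think about what one would expect from these structures. The forecaster reasoned that a soft, polarizable sulfur should attack the weak peroxide bond readily. It expected a barrier below that of an alkene epoxidation by the same peracid. The forecaster pictured the proton still on O7 during the peroxide cleavage. It concluded that O7-H7 would change first and that H7-O5 would form later. One transition state should carry all of this in a single continuous descent with no hidden intermediate. That transition state would lie midway along the change.

Now let the calculation speak, and walk the path from the reactant end. Unless something else is named, barriers are counted from the complex of the two partners and given in electronic energy, in the gas phase, at B3LYP-D3(BJ)/def2-SVP. By bond order is meant the Wiberg bond order in the IAO basis, by charge the IAO charge.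

Take S6 and O7 now, with O1 and H7 beside them. 4% into the stretch of the path in which the bonds change, the electronic energy at B3LYP-D3(BJ)/def2-SVP in the gas phase stands at 11.1 kcal/mol above the complex of the two partners; S6-O7 is 2.55 Å long (bond order 0.09), H7-O5 is 1.79 Å long (0.09), O7-H7 is 0.99 Å long (0.75), O7-O1 is 1.48 Å long (0.89). Where does the transition state lie? 44% of the stretch of the path in which the bonds change lies before the transition state. S6-O7 and O7-O1 are the bonds to watch at that point. 44% into the stretch of the path in which the bonds change, the electronic energy at B3LYP-D3(BJ)/def2-SVP in the gas phase stands at 17.8 kcal/mol above the complex of the two partners; S6-O7 is 2.14 Å long (bond order 0.47), H7-O5 is 1.68 Å long (0.14), O7-H7 is 1.01 Å long (0.72), O7-O1 is 1.85 Å long (0.49). From the point at 44% of that stretch the energy has 59.7 kcal/mol yet to fall to the minimum at the product end of the path. The calculation gives a reaction energy that comes to -41.9 kcal/mol in electronic energy between the minima at the two ends of the path at B3LYP-D3(BJ)/def2-SVP in the gas phase.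

How high is the barrier? One answer is a barrier that comes to 23.5 kcal/mol in electronic energy above the complex of the two partners at ωB97M-V/def2-TZVP//B3LYP-D3(BJ)/def2-SVP in the gas phase. Beside it stands a barrier that comes to 17.8 kcal/mol in electronic energy above the complex of the two partners at B3LYP-D3(BJ)/def2-SVP in the gas phase. The blind forecast of 13.0 kcal/mol for the barrier in electronic energy above the complex of the two partners at B3LYP-D3(BJ)/def2-SVP in the gas phase came out 4.8 kcal/mol too low.

How far have the four bonds come at the transition state? The blind forecast that the transition state would be central does not hold: at the transition state the four forming and breaking bonds stand, on average, at 28% of their change in bond order; under 40% counts as early and over 60% as late, so it is early; the per cent of the stretch measures something else, the place on the way.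

Do the bonds change together or one after the other? Along the path O7-O1 changes before O7-H7. For S6-O7 and H7-O5, along the path S6-O7 changes before H7-O5. Turning to the proton itself, the blind forecast that O7-H7 would change before H7-O5 along the path does not hold: along the path H7-O5 and O7-H7 change together. As for the shape of the path, the forecast that the path would run in one stage holds: the path runs in one stage. Oxidised sulfur needs a larger basis than def2-SVP. With the geometries unchanged, a better level, ωB97M-V/def2-TZVP, gives this step a reaction energy of -52.6 kcal/mol.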